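Notes to self on this one. Start at the reactant end of the path, with the five-membered ring closed. The step as drawn: `O=[c:3]1[o:6][c:7](-c2ccc(-c3cc(F)cc(F)c3)s2)[n:4][s:8]1>>O=[C:3]=[O:6].Fc1cc(F)cc(-c2ccc([C:7]#[N+:4][S-:8])s2)c1`. As drawn, from left to right, this step is a loss of carbon dioxide from a 1,3,4-oxathiazol-2-one to a nitrile sulfide.

Read the left side by going round the ring. C3 carries the carbonyl oxygen and is bonded to O6 and S8. O6 links on to C7, C7 is bonded to N4, and N4 closes back to S8. C7 also carries a thiophene ring, joined through a carbon next to the thiophene sulfur. The other carbon next to that sulfur bears a phenyl ring with fluorine at both meta positions.

Now the right side, where two molecules stand. C3 and O6 sit in carbon dioxide, with C3 bonded to its two oxygens and to nothing else. C7, N4 and S8 form a chain, with the thiophene still on C7, a triple bond drawn between C7 and N4, a positive formal charge on N4 and a negative one on S8.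

Comparing the two sides, two bonds must break: C7-O6 and S8-C3. They share no atom. Both are ring bonds, so the ring opens at two places and the molecule comes apart into two. C3-O6 stays and rises to a double bond. C7-N4 stays and ends as the triple bond of the chain.

Two conventions for everything below. Energies are given in electronic energy at B3LYP-D3(BJ)/def2-SVP in the gas phase, unless something else is named, and a barrier is counted from the minimum at the reactant end of the path. By bond order is meant the Wiberg bond order in the IAO basis.

Now the path, and the two bonds to watch are C7-O6 and S8-C3: at 1% of the stretch of the path in which the bonds change the electronic energy at B3LYP-D3(BJ)/def2-SVP in the gas phase is 6.0 kcal/mol above the minimum at the reactant end of the path, with C7-O6 at 1.44 Å (bond order 0.96), S8-C3 at 1.84 Å (0.98).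

Where does the transition state lie? The transition state lies at 49% of the stretch of the path in which the bonds change. The climb to it comes out as a 34.2 kcal/mol barrier in electronic energy above the minimum at the reactant end of the path at B3LYP-D3(BJ)/def2-SVP in the gas phase. Right beside it stands a 42.6 kcal/mol barrier in electronic energy above the minimum at the reactant end of the path at ωB97M-V/def2-TZVP//B3LYP-D3(BJ)/def2-SVP in the gas phase.

How far have C7-O6 and S8-C3 gone at that point, by bond order? The two breaking bonds have made 62% of their change in bond order at the transition state, on average: by that measure (under 40% early, over 60% late) it is late; where it lies on the way, in per cent of the stretch, is another measure.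

Do C7-O6 and S8-C3 change together or one after the other? Along the path C7-O6 changes before S8-C3. For the places on the path, C7-O6 reaches half of its change at 33% of the stretch of the path in which the bonds change, and S8-C3 reaches half of its change at 49% of that stretch. The path has a single stage.

Look at C7-O6 and S8-C3 again: at 76% of the stretch of the path in which the bonds change the electronic energy at B3LYP-D3(BJ)/def2-SVP in the gas phase is 27.7 kcal/mol above the minimum at the reactant end of the path, with C7-O6 at 2.29 Å (bond order 0.07), S8-C3 at 2.47 Å (0.24).

The point at 76% of that stretch is not the path's end: its energy stands 19.9 kcal/mol above the minimum at the product end of the path. The calculation has a reaction energy in electronic energy between the minima at the two ends of the path at B3LYP-D3(BJ)/def2-SVP in the gas phase that comes to 7.8 kcal/mol. On the same geometries the more reliable ωB97M-V/def2-TZVP gives this step a reaction energy of +18.2 kcal/mol.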